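Notes to self on the boat path of this rearrangement. The forecaster thought first of a shift around a cycle of six atoms. The starting material is `COC[C@@H:3]([CH:2]=[CH2:4])[O:8][C:9](OC)=[CH2:7]` and it ends as `COC/[CH:3]=[CH:2]/[CH2:4][CH2:7][C:9](OC)=[O:8]`. Reading the drawn structures: C7-C4 forms between the two methylene ends, O8-C3 breaks at the allylic carbon, C9-O8 rises to a double bond and so does C3-C2, while C7-C9 drops to a single bond and C2-C4 does the same. C9 carries a methoxy group, and C3 carries a methoxymethyl group. The reacting atoms C7, C9, O8, C3, C2 and C4 form a ring of six atoms at the saddle point, and the shape of that ring is boat.

Now the reasoning from the structures alone. The forecaster reasoned that the methoxy group on C9 would steady positive charge building there as the carbon-oxygen bond stretches. It reasoned that the cleavage should therefore run in front of the closure, and that both partial bonds should be stretched beyond those of an unsubstituted parent. The methoxymethyl group on C3 was thought to ease the cleavage slightly. The forecaster argued that the boat arrangement should cost extra energy through eclipsing around the ring, and that the alignment of the new carbon-carbon bond would suffer. That cost should push the barrier up, in the forecaster's view. The forecaster assumed a strongly favourable reaction energy, since a carbonyl group would be made. Weighing these points, the forecaster concluded that the saddle point should sit in the middle of the path.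

On to the geometry of the optimised saddle point, starting with the new carbon-carbon contact. The structure has C7-C4 at 2.60 Å at the transition state, against C7-C4 at 1.55 Å at the product end of the path. The blind forecast of 2.30 Å for C7-C4 at the transition state was 0.30 Å too short. The other partial bond starts as O8-C3 at 1.45 Å at the reactant end of the path, and the saddle point shows O8-C3 at 1.88 Å at the transition state. For this distance, the forecast of 2.00 Å for O8-C3 was 0.12 Å too long, which counts as a hit. The vibration that carries the system over the top is a single imaginary frequency of 403i cm-1. Within that mode, O8-C3 makes up 64% of the stretching of the two forming and breaking bonds in the imaginary mode, and C7-C4 makes up 36% of the stretching of the two forming and breaking bonds in the imaginary mode.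

How far have the bonds come? A convention for later reference: charges are IAO charges and bond orders are Wiberg bond orders in the IAO basis, at B3LYP-D3(BJ)/def2-SVP. The two partial bonds carry a C7-C4 bond order of 0.22 at the transition state and an O8-C3 bond order of 0.45. The four bonds of the frame come next: the calculation finds a C9-O8 bond order of 1.30 and a C3-C2 bond order of 1.29. The two former double bonds show a C7-C9 bond order of 1.50 and a C2-C4 bond order of 1.64. Put as progress, C7-C4 stands at 22% of its change in bond order, and O8-C3 stands at 49% of its change in bond order. On average the two forming and breaking bonds stand at 36% of their change in bond order. On where the saddle point lies along the path: the blind forecast that the transition state would be central does not hold: this is an early transition state. Worth noting beside it is a synchronicity of 0.62 at the transition state, and the path runs in one stage.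

The charges, each atom at both places. O8 goes from a charge of -0.38 e on O8 at the reactant end of the path to a charge of -0.46 e on O8 at the transition state. C3 goes from a charge of 0.10 e on C3 at the reactant end of the path to a charge of 0.04 e on C3 at the transition state.

Last, the energies. Convention: unless something else is named, an energy here is a free energy (harmonic, 1 atm) at ωB97M-V/def2-TZVP on geometries from B3LYP-D3(BJ)/def2-SVP in the gas phase, and a barrier is counted from the reactant at its lowest located minimum. Across the whole step the computed result is a reaction energy of -35.2 kcal/mol in free energy (harmonic, 1 atm) between the separate, relaxed molecules of the two sides at ωB97M-V/def2-TZVP//B3LYP-D3(BJ)/def2-SVP in the gas phase. The boat saddle point stands at a barrier in free energy (harmonic, 1 atm) above the reactant at its lowest located minimum at ωB97M-V/def2-TZVP//B3LYP-D3(BJ)/def2-SVP in the gas phase that comes to 23.8 kcal/mol. The blind forecast of 30.0 kcal/mol for the barrier in free energy (harmonic, 1 atm) above the reactant at its lowest located minimum at ωB97M-V/def2-TZVP//B3LYP-D3(BJ)/def2-SVP in the gas phase was 6.2 kcal/mol too high.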